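`Brc1ccc(-c2cn[c:2]([N:1]=[N+:4]=[N-:3])[n:5]c2)cc1`

I start with what the drawing gives me. The ring on the left has six atoms, and two of them are nitrogens. C2 sits between those two ring nitrogens, and one of them is N5. C2 carries the azide group through N1. The chain runs N1, N4, N3, with the formal plus charge on N4 and the formal minus charge on N3. The ring carbon opposite C2 carries a phenyl ring, and that phenyl ring has a bromine para to the link.

Here is the step as drawn: `Brc1ccc(-c2cn[c:2]([N:1]=[N+:4]=[N-:3])[n:5]c2)cc1>>Brc1ccc(-c2cn[c:2]3[n:1][n:4][n:3][n:5]3c2)cc1`.

As drawn, from left to right, this step is an azide-tetrazole ring closure.

Now I read off what must change. N3, the end of the azide chain, is bonded to N5 in the product, so N5-N3 forms. That is the one new bond as drawn, and nothing breaks as drawn. The product has a five-membered ring fused to the six-membered ring, and C2 and N5 belong to both rings. The formal charges of the azide group are gone. The bromophenyl group is untouched.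

Three questions are open. How high is the saddle point between these two structures? What is the reaction energy? How far do these numbers differ from level to level?

I settle the structures next. The saddle point and the minima on both sides were optimised at B3LYP-D3(BJ)/def2-SVP. Every other level I use is a single point on those structures.

What follows is electronic energy at B3LYP-D3(BJ)/def2-SVP in the gas phase wherever nothing else is named, with each barrier counted from the reactant at its lowest located minimum.

I begin at the level of the structures. The climb comes out as a barrier of 25.0 kcal/mol in electronic energy above the reactant at its lowest located minimum at B3LYP-D3(BJ)/def2-SVP in the gas phase. The step carries a reaction energy of 6.5 kcal/mol in electronic energy between the separate, relaxed molecules of the two sides at B3LYP-D3(BJ)/def2-SVP in the gas phase.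

Now I make one change at a time. I keep the basis set and swap the functional. How high is the saddle point now? The calculation has a barrier of 25.2 kcal/mol in electronic energy above the reactant at its lowest located minimum at PBE0-D3(BJ)/def2-SVP//B3LYP-D3(BJ)/def2-SVP in the gas phase. Which reaction energy goes with it? I write down a reaction energy of 2.4 kcal/mol in electronic energy between the separate, relaxed molecules of the two sides at PBE0-D3(BJ)/def2-SVP//B3LYP-D3(BJ)/def2-SVP in the gas phase. Set against B3LYP-D3(BJ)/def2-SVP, PBE0-D3(BJ)/def2-SVP//B3LYP-D3(BJ)/def2-SVP moves the barrier, counted from the reactant at its lowest located minimum, by 0.2 kcal/mol, which counts as about the same, both in electronic energy in the gas phase.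

Next I hold that functional and change the basis set. What is the barrier here? I note a barrier of 24.2 kcal/mol in electronic energy above the reactant at its lowest located minimum at PBE0-D3(BJ)/def2-TZVP//B3LYP-D3(BJ)/def2-SVP in the gas phase. The two sides of the step come with a reaction energy of 1.0 kcal/mol in electronic energy between the separate, relaxed molecules of the two sides at PBE0-D3(BJ)/def2-TZVP//B3LYP-D3(BJ)/def2-SVP in the gas phase. Set against B3LYP-D3(BJ)/def2-SVP, PBE0-D3(BJ)/def2-TZVP//B3LYP-D3(BJ)/def2-SVP moves the barrier, counted from the reactant at its lowest located minimum, by 0.9 kcal/mol, which counts as about the same, both in electronic energy in the gas phase.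

One level remains. I keep this basis set and swap the functional again. What does the saddle point come to now? I take down a barrier of 26.0 kcal/mol in electronic energy above the reactant at its lowest located minimum at ωB97X-D/def2-TZVP//B3LYP-D3(BJ)/def2-SVP in the gas phase. And the reaction energy? The step carries a reaction energy of 2.4 kcal/mol in electronic energy between the separate, relaxed molecules of the two sides at ωB97X-D/def2-TZVP//B3LYP-D3(BJ)/def2-SVP in the gas phase.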